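Only the structures, the bonds that change, the level, the medium and the question lay before the forecaster; no number of the calculation was in view. The reaction as drawn is `COC(OC)[c:7]1[n:2][n:8](C2CC2)[c:9](=O)[o:3]1>>COC(OC)[C:7]#[N+:2][N-:8]C1CC1.O=[C:9]=[O:3]`.

The step drawn here, read from left to right, is a loss of carbon dioxide from a 1,3,4-oxadiazol-2(3H)-one to a nitrile imine.

The ring of `COC(OC)[c:7]1[n:2][n:8](C2CC2)[c:9](=O)[o:3]1` has five atoms. Going round it, one meets C7, N2, N8, C9 and O3, and O3 is bonded back to C7. C7 bears the dimethoxymethyl group, N8 bears the cyclopropyl group, and C9 bears the exocyclic carbonyl oxygen. Two ring bonds break, C7-O3 and N8-C9. One product is `O=[C:9]=[O:3]`, which holds C9 and O3 with the former carbonyl oxygen. The other is `COC(OC)[C:7]#[N+:2][N-:8]C1CC1`, in which C7 is triply bound to N2, with a formal positive charge on N2 and a formal negative charge on N8. Both substituents stay where they were drawn, on C7 and on N8.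

From these structures the forecaster reasoned that the only driving force should be the release of carbon dioxide. It argued that this gain should be set against the cost of making a high-energy nitrile imine. The forecaster judged that the groups on C7 and N8 should stabilise that product only slightly. The forecaster concluded that the step should be clearly uphill. It reasoned that the saddle point should therefore lie late and resemble the product, with both ring bonds stretched. The forecaster argued that C7-O3 should be weaker than the amide-like N8-C9. It expected C7-O3 to be the further broken of the two at the saddle point. The forecaster assumed that this loss of carbon dioxide should demand strong heating. It inferred its barrier from that demand.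

The first question for the calculation is how far each ring bond stretches. In the optimised reactant the oxygen-bearing bond appears as C7-O3 measuring 1.36 Å at the reactant end of the path. The optimised transition state then has C7-O3 measuring 2.36 Å at the transition state. The forecast of 2.05 Å for C7-O3 was 0.31 Å too short. The other breaking bond shows N8-C9 measuring 1.37 Å at the reactant end of the path. At its saddle point the geometry has N8-C9 measuring 1.69 Å at the transition state. The forecast of 1.88 Å for N8-C9 was 0.19 Å too long.

This structure is a true saddle point, with a single imaginary frequency of 300i cm-1. Turning to that vibration, of the stretching of the two breaking bonds in the imaginary mode, C7-O3 makes up 71%, and of the stretching of the two breaking bonds in the imaginary mode, N8-C9 makes up 29%.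

Lengths alone leave the electronic side of the ring open. For that side, the charges are IAO charges and the bond orders are of Wiberg's kind, in the IAO basis, at B3LYP-D3(BJ)/def2-SVP. The bond order of C7-O3 at the transition state, 0.16, is smaller than that of N8-C9, 0.58. Along the ring the calculation also has a C7-N2 bond order of 2.12 at the transition state, a C9-O3 bond order of 1.59 and an N2-N8 bond order of 1.36.

The charges come next, each atom beside itself. At one end of the first breaking bond the calculation pairs O3 with a charge of -0.30 e at the reactant end of the path with O3 with a charge of -0.50 e at the transition state. The other end of that bond shows C7 with a charge of 0.28 e at the reactant end of the path beside C7 with a charge of 0.14 e at the transition state. On the remaining breaking bond, the carbon appears as C9 with a charge of 0.53 e at the reactant end of the path beside C9 with a charge of 0.58 e at the transition state. Its nitrogen partner appears as N8 with a charge of -0.06 e at the reactant end of the path beside N8 with a charge of -0.09 e at the transition state.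

How far have the two bonds come on the way to the products? C7-O3 has covered 86% of the way to its product bond order, and N8-C9 has covered 49% of the way to its product bond order. The two breaking bonds have made 67% of their change in bond order on average. The blind forecast that the transition state would be late holds: this is a late transition state. Along the path the bonds change in one stage, and along the path C7-O3 changes before N8-C9.

The height of the step is the remaining question. For it, energies are given in electronic energy at ωB97M-V/def2-TZVP//B3LYP-D3(BJ)/def2-SVP in the gas phase and a barrier is counted from the minimum at the reactant end of the path, unless something else is named. The step as a whole comes with a reaction energy that comes to 41.4 kcal/mol between the minima at the two ends of the path, in electronic energy at ωB97M-V/def2-TZVP//B3LYP-D3(BJ)/def2-SVP in the gas phase. A continuum medium can then be put around the molecule. Going from the gas phase to a conductor-like polarizable continuum model of acetonitrile at B3LYP-D3(BJ)/def2-SVP, in electronic energy, lowers the barrier, counted from the reactant at its lowest located minimum, by 1.9 kcal/mol. Going from the gas phase to the SMD (solvation model based on density) continuum model of toluene at B3LYP-D3(BJ)/def2-SVP, in electronic energy, moves the barrier, counted from the reactant at its lowest located minimum, by 0.7 kcal/mol: the two values count as about the same. Back in the gas phase, several methods can be compared on one set of structures. On the geometries optimised at B3LYP-D3(BJ)/def2-SVP, the saddle point's and those of the minima on both sides, the barrier in electronic energy above the minimum at the reactant end of the path in the gas phase comes to 56.1 kcal/mol at B3LYP-D3(BJ)/def2-SVP, 56.7 kcal/mol at B3LYP-D3(BJ)/6-31G(d), 53.2 kcal/mol at B3LYP-D3(BJ)/def2-TZVP, 59.8 kcal/mol at ωB97X-D/6-311+G(d,p) and 62.2 kcal/mol at ωB97M-V/def2-TZVP. The blind forecast of 39.0 kcal/mol for the barrier in electronic energy above the minimum at the reactant end of the path at ωB97M-V/def2-TZVP//B3LYP-D3(BJ)/def2-SVP in the gas phase was 23.2 kcal/mol too low.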